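Begin with the ring of five atoms in which the bonds change, and read it off the reaction as drawn: `CC(=O)[C:4]#[N+:9][O-:5].CC[CH:8]=[S:1]>>CC[C@H:8]1[O:5][N:9]=[C:4](C(C)=O)[S:1]1`. The step drawn here, read from left to right, is a 1,3-dipolar cycloaddition of a nitrile oxide to a thiocarbonyl group. What do you have on the left? The nitrile oxide, `CC(=O)[C:4]#[N+:9][O-:5]`, has C4 triple-bonded to N9, and N9 singly bonded to O5. N9 bears a formal positive charge and O5 a formal negative one, and C4 carries an acetyl group. The thiocarbonyl partner, `CC[CH:8]=[S:1]`, has a double bond between C8 and S1, and C8 carries an ethyl group and one hydrogen. And on the right? You have one molecule, `CC[C@H:8]1[O:5][N:9]=[C:4](C(C)=O)[S:1]1`, whose ring runs from S1 through C4, N9, O5 and C8 and closes back on S1. Which bonds are new? C4-S1 forms, joining the carbon of the nitrile oxide to the sulfur. O5-C8 forms, joining the oxygen of the nitrile oxide to the thiocarbonyl carbon. Which bonds are gone? Every pair of atoms bonded on the left is still bonded on the right, and no drawn bond breaks. C4-N9 drops to a double bond, and S1-C8 drops to a single bond. The formal charges on N9 and O5 are absent from the product as drawn. C8 is drawn there as a stereocentre with one defined configuration. A reaction energy here is the product side's energy less the reactant side's, taken between the separate, relaxed molecules of the two sides; in this class two molecules become one; everything here is at B3LYP-D3(BJ)/def2-SVP in the gas phase, the geometries and harmonic frequencies too; free energies are for ideal gases at 298.15 K, each species at 1 atm. For this step the calculation gives a reaction energy of -45.6 kcal/mol in electronic energy and of -28.2 kcal/mol in free energy: its correction is +17.4 kcal/mol. The entropy term alone comes to +15.2 kcal/mol: the product is one molecule where two moved and turned freely, and that motion is now vibration; the remaining +2.2 kcal/mol of the correction comes from zero-point energy and thermal enthalpy. Over all 22,021 computed steps in which two molecules become one, whatever their class, none larger than 28 non-hydrogen atoms, the corrections have their median at +18.1 kcal/mol; +16.1 kcal/mol to +19.7 kcal/mol holds four in five; a step of an unknown class can go by this: add 18.1 kcal/mol to its electronic reaction energy, give or take 2.0 kcal/mol. That count is mostly of cycloadditions, though, and a whole class of any kind can lie outside its margin, often at about 15 kcal/mol. Set apart as this class, 71 counted steps show a median correction of +16.5 kcal/mol, with +15.3 kcal/mol to +18.0 kcal/mol for four in five; this step lies inside that range. The reaction energy in free energy of a further step of this class is estimated by its electronic reaction energy plus 16.5 kcal/mol, the margin being 1.5 kcal/mol, that range's farthest reach from its median; such a margin covers the correction alone and says nothing of how accurate either reaction energy is. This step by the coarser rule: -27.5 kcal/mol, against -28.2 kcal/mol from the calculation, a gap of 0.7 kcal/mol, inside that rule's margin of 2.0 kcal/mol. With the class known, -45.6 kcal/mol plus 16.5 kcal/mol comes to -29.1 kcal/mol, which leaves 0.9 kcal/mol to the computed -28.2 kcal/mol, inside the class's margin of 1.5 kcal/mol; of the two the rule by the count of molecules lands nearer. B3LYP-D3(BJ)/def2-SVP puts this step's electronic reaction energy too high: on the same geometries ωB97M-V/def2-TZVP gives -53.1 kcal/mol.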